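Start with what sits on the reacting atoms in this step: `C/[CH:9]=[CH:6]/[CH:8]=[CH2:3].C/[N:5]=[CH:1]/c1ccoc1>>C[C@@H:9]1[CH:6]=[CH:8][CH2:3][C@H:1](c2ccoc2)[N:5]1C`. On the left you have an open chain with a methyl group on C9, and its other end, C3, is a methylene end. Its partner has a methyl group on N5 and a furan ring on C1.

What has to happen? Two bonds form, C3-C1 and C9-N5. C1-N5 drops to a single bond, and so do C3-C8 and C6-C9, while C8-C6 rises to a double bond. You can read the product straight off the drawing: a six-membered ring containing N5, with the methyl group on C9 and the furan ring on C1. The step drawn here, read from left to right, is a hetero-Diels-Alder reaction of a diene with a heterodienophile.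

Where does the geometry come from? The saddle point and the minima on both sides were optimised at B3LYP-D3(BJ)/def2-SVP, and every other level here is a single point on those geometries. At the saddle point the reacting atoms form a ring of six atoms, and the transition state is endo.

What is open? How high is the barrier at each level, what is the reaction energy at each, and how far does each barrier lie from the one at the geometry's own level?

Energies are given in electronic energy at B3LYP-D3(BJ)/def2-SVP in the gas phase and a barrier is counted from the separated molecules, unless something else is named. At the geometry's own level, the calculation gives a barrier of 17.9 kcal/mol above the separated molecules, in electronic energy at B3LYP-D3(BJ)/def2-SVP in the gas phase. Now take the other levels one by one. The first single point yields a barrier of 20.7 kcal/mol above the separated molecules, in electronic energy at ωB97X-D/def2-SVP//B3LYP-D3(BJ)/def2-SVP in the gas phase. Swap the basis set and you read a barrier of 23.1 kcal/mol above the separated molecules, in electronic energy at ωB97X-D/6-311+G(d,p)//B3LYP-D3(BJ)/def2-SVP in the gas phase. Swap functional and basis set and you have a barrier of 24.2 kcal/mol above the separated molecules, in electronic energy at ωB97M-V/def2-TZVP//B3LYP-D3(BJ)/def2-SVP in the gas phase.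

What about the two sides of the reaction? The geometry's own level assigns the step a -27.4 kcal/mol reaction energy between the separate, relaxed molecules of the two sides, in electronic energy at B3LYP-D3(BJ)/def2-SVP in the gas phase. The first single point assigns it a -35.6 kcal/mol reaction energy between the separate, relaxed molecules of the two sides, in electronic energy at ωB97X-D/def2-SVP//B3LYP-D3(BJ)/def2-SVP in the gas phase. The second yields a -30.6 kcal/mol reaction energy between the separate, relaxed molecules of the two sides, in electronic energy at ωB97X-D/6-311+G(d,p)//B3LYP-D3(BJ)/def2-SVP in the gas phase, and the third yields a -30.0 kcal/mol reaction energy between the separate, relaxed molecules of the two sides, in electronic energy at ωB97M-V/def2-TZVP//B3LYP-D3(BJ)/def2-SVP in the gas phase.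

Now set each barrier against the geometry's own level, in the same order. In electronic energy in the gas phase, the change from B3LYP-D3(BJ)/def2-SVP to ωB97X-D/def2-SVP//B3LYP-D3(BJ)/def2-SVP raises the barrier, counted from the separated molecules, by 2.8 kcal/mol. For the second single point, in electronic energy in the gas phase, the change from B3LYP-D3(BJ)/def2-SVP to ωB97X-D/6-311+G(d,p)//B3LYP-D3(BJ)/def2-SVP raises the barrier, counted from the separated molecules, by 5.2 kcal/mol. And for the third, in electronic energy in the gas phase, the change from B3LYP-D3(BJ)/def2-SVP to ωB97M-V/def2-TZVP//B3LYP-D3(BJ)/def2-SVP raises the barrier, counted from the separated molecules, by 6.3 kcal/mol.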